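Here is the drawing, and I want you to start from the groups on the reacting atoms: `COC[N+:6]([BH3-:3])=[C:7](C)C>>COC[N:6]([BH2:3])[CH:7](C)C`. As drawn, from left to right, this step is a hydride shift from boron to carbon in the Lewis adduct of a borane and an imine. The step starts from the Lewis adduct of the borane and the imine, and the B-N bond stays; the saddle point and the path are computed here for that adduct alone, in the gas phase. What sits on C7 in the reactant? Two methyl groups, and a double bond to N6. And on N6? A methoxymethyl group, bonded through its methylene carbon, and B3, with N6 carrying the formal positive charge. B3 carries the formal negative charge and bears three hydrogens, H3 among them. Which bonds change? The B3-H3 bond breaks, H3 passes to C7, and the H3-C7 bond forms. C7-N6 drops to a single bond. What do you have in the product? C7 bears the former H3 and its two methyl groups: an isopropyl group on N6. B3 bears two hydrogens, and neither N6 nor B3 carries a formal charge. Barriers are heights above the reactant at its lowest located minimum; the barriers told here are electronic energies, all at B3LYP-D3(BJ)/def2-SVP; a solvent model enters by single points alone, on the geometries optimised in the gas phase. For this step the calculation gives a barrier of 26.0 kcal/mol in the gas phase and of 28.5 kcal/mol in a conductor-like polarizable continuum model of acetonitrile; that makes a shift of +2.5 kcal/mol. Among the steps counted for the class, 108 in all, this change of medium moves the barrier by +2.7 kcal/mol in the median; +1.9 kcal/mol to +3.3 kcal/mol covers eight of ten steps; this step, itself counted, lies within that span. When a further step of the class is taken up, its barrier in the gas phase plus 2.7 kcal/mol stands for the one in the conductor-like model of acetonitrile; the margin that goes with the estimate is 0.8 kcal/mol, the farthest that the span runs from its median; what the margin covers is the shift's spread among the counted steps, not a model's error. With this step's own numbers the rule reads 26.0 kcal/mol plus 2.7 kcal/mol, or 28.7 kcal/mol; in the conductor-like model of acetonitrile the calculation finds 28.5 kcal/mol, and that leaves 0.2 kcal/mol, inside the margin; without the 2.7 kcal/mol of the rule the gap is 2.5 kcal/mol.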